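The reactant end of the path holds two partners, and the step is drawn as `CCC(=O)[C:8]#[N+:3][S-:5].Fc1cccc([CH:9]=[O:2])c1>>CCC(=O)[C:8]1=[N:3][S:5][O:2][C@@H:9]1c1cccc(F)c1`. In `CCC(=O)[C:8]#[N+:3][S-:5]` a chain of three atoms, C8, N3 and S5, holds the reacting part: C8 is triply bonded to N3, and N3 is bonded to S5, with a formal plus on N3 and a formal minus on S5. C8 also bears a carbonyl group with an ethyl group on it. In `[O:2]=[CH:9]c1cccc(F)c1` the aldehyde group has C9 doubly bonded to O2, and C9 is attached to a benzene ring that carries a fluorine atom meta to it.

The step drawn here, read from left to right, is a 1,3-dipolar cycloaddition of a nitrile sulfide to a carbonyl group.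

This way round is one of two ways in which these two partners could add; calculation alone does not settle which way such partners take in an experiment.

On the right of the arrow stands `CCC(=O)[C:8]1=[N:3][S:5][O:2][C@@H:9]1c1cccc(F)c1`, which holds a ring of five atoms. The two ends of the chain, C8 and S5, are the atoms that take up the aldehyde group: C9 joins C8, and O2 joins S5. Two bonds form, C8-C9 and S5-O2. C9-O2 drops to a single bond, and C8-N3 is drawn as a double bond on the right of the arrow. C9, which bears its hydrogen, O2, C8 and the ring, is drawn as a stereocentre.

Now the path itself, with its energies and its bonds. Energies are given in electronic energy at B3LYP-D3(BJ)/def2-SVP in the gas phase and a barrier is counted from the complex of the two partners, unless something else is named. Charges are IAO charges and bond orders are Wiberg bond orders in the IAO basis. What separates C8 from C9, and S5 from O2, on the climb? Once 24% of the stretch of the path in which the bonds change lies behind, the electronic energy at B3LYP-D3(BJ)/def2-SVP in the gas phase has come to 12.2 kcal/mol above the complex of the two partners; C8-C9 measures 2.28 Å (bond order 0.14), S5-O2 measures 2.67 Å (0.09).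

Where does the transition state lie? The transition state is reached at 50% of the stretch of the path in which the bonds change.

How high does it stand? The climb to it amounts to a barrier of 18.5 kcal/mol at B3LYP-D3(BJ)/def2-SVP in the gas phase, in electronic energy, above the complex of the two partners. Beside it stands a barrier of 20.3 kcal/mol at ωB97M-V/def2-TZVP//B3LYP-D3(BJ)/def2-SVP in the gas phase, in electronic energy, above the complex of the two partners.

With C8, C9, S5 and O2 in view, is this transition state early, central or late? At the transition state the two forming bonds stand, on average, at 40% of their change in bond order; under 40% counts as early and over 60% as late, so it is central; the per cent of the stretch measures something else, the place on the way. The path runs in one stage.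

What do C8-C9 and S5-O2 measure at the close of the stretch in which the bonds change? Once 100% of the stretch of the path in which the bonds change lies behind, the electronic energy at B3LYP-D3(BJ)/def2-SVP in the gas phase has come to 2.6 kcal/mol below the complex of the two partners; C8-C9 measures 1.55 Å (bond order 0.93), S5-O2 measures 1.91 Å (0.78). From the point at 100% of that stretch the energy has 5.8 kcal/mol yet to fall to the minimum at the product end of the path. The calculation assigns the step a -8.4 kcal/mol reaction energy at B3LYP-D3(BJ)/def2-SVP in the gas phase, in electronic energy, between the minima at the two ends of the path. B3LYP-D3(BJ)/def2-SVP puts this step's reaction energy too high: on the same geometries ωB97M-V/def2-TZVP gives -23.3 kcal/mol.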